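What barrier does the step `C/[CH:3]=[CH:2]\[NH2:7].[H]/[N:1]=[CH:9]/O>>[H]/[N:7]=[CH:2]/[CH:3](C)[CH:9](O)[NH2:1]` have, and what does that say for a next step of its class? The bonds to be made are C3-C9 and N1-H7, and the bond to be broken is N7-H7. The steps of one class all share one pattern of changing bonds between the same elements; in this step a carbon-carbon bond forms, a hydrogen-nitrogen bond forms, a hydrogen-nitrogen bond breaks, a carbon-nitrogen single bond becomes a double bond, a carbon-carbon double bond becomes a single bond and a carbon-nitrogen double bond becomes a single bond; the members are steps that start from two molecules, taken from a public data set and computed anew. For the class it counts which bonds change and which of them share an atom, nothing else in the molecules; no member has more than 10 non-hydrogen atoms. The enamine `C/[CH:3]=[CH:2]\[NH2:7]` has a double bond between C2 and C3; C3 carries a methyl group, and C2 carries the amino nitrogen N7 with its two hydrogens, H7 among them, drawn cis to that methyl group. The partner `[H]/[N:1]=[CH:9]/O` has a double bond between C9 and N1; C9 carries a hydroxyl group and N1 carries one hydrogen. C3-C9 forms between the alkene carbon with the methyl group and the carbon with the hydroxyl group. H7 passes from N7 to N1. C2-C3 drops to a single bond, C2-N7 rises to a double bond and C9-N1 drops to a single bond. At the saddle point the reacting atoms C3, C2, N7, H7, N1 and C9 form a ring of six atoms. The product `[H]/[N:7]=[CH:2]/[CH:3](C)[CH:9](O)[NH2:1]` ends in an imine at C2, with one hydrogen on N7, and C9 now bears a hydroxyl group and an amino group side by side. Geometries from B3LYP-D3(BJ)/def2-SVP; on them electronic energies in the gas phase, barriers from the separated molecules. This step's barrier reads 25.9 kcal/mol at B3LYP/def2-SVP and 19.2 kcal/mol at B3LYP-D3(BJ)/def2-SVP, a move by -6.7 kcal/mol. Over 34 steps of the class, computed alike, that change has a median of -7.0 kcal/mol; its middle eight tenths run from -7.8 kcal/mol to -5.3 kcal/mol: this step lies inside that span. What carries over to a next step computed alike is the barrier at B3LYP/def2-SVP plus the class's median, with an allowance of 1.7 kcal/mol, as an estimate of the barrier at B3LYP-D3(BJ)/def2-SVP: eight of ten or more of the counted steps lay inside. Taken as it is, this step's barrier at B3LYP/def2-SVP misses the one at B3LYP-D3(BJ)/def2-SVP by 6.7 kcal/mol; the sum with the median, 18.9 kcal/mol, is 0.3 kcal/mol off, within the allowance. This step belongs to the 34 steps counted.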